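Take the two drawings in order: the first reaction is `O[CH-:1][NH+:13]=[CH2:5].C[CH2:9]O>>C[CH:9](O)[CH:1](O)[NH:13][CH3:5]`, and the second reaction is `C/[CH:6]=[CH:10]\C.[O:11]=[N:2][C:4]#[CH:15]>>C[CH:6]1[O:11][N:2]=[C:4]=[CH:15][CH:10]1C`. Read both from left to right with me, atom by atom, before any number comes in.

What does the first reaction start from? On the left of its arrow you have `O[CH-:1][NH+:13]=[CH2:5]`, where neighbouring atoms carry the formal charges. C1 is a carbon with a negative charge, a hydroxyl group and a hydrogen. N13 is a positively charged nitrogen with a hydrogen of its own and a double bond to the methylene end, C5. Next to it stands ethanol, `C[CH2:9]O`, and C9 is the carbon that bears the hydroxyl group, the methyl group and the named hydrogen H9. Keep your eye on H9, named here after the carbon it starts on: it is the one hydrogen that moves. Now the changes. C1-C9 forms, joining the charged carbon to the alcohol carbon. C9-H9 breaks and C5-H9 forms, which carries that hydrogen across to the methylene end in the same step. Read the right-hand side and you find `C[CH:9](O)[CH:1](O)[NH:13][CH3:5]`: C9 and C1 are neighbours, each with its hydroxyl group, C5 has become a methyl group on N13, and N13 is an amine nitrogen with its hydrogen. In the drawing the hydroxyl groups ride along on C1 and C9, and the methyl group of ethanol rides along on C9. Both formal charges are gone. New at the end is a chain of three carbons, from the methyl group of ethanol through C9 to C1. The level is ωB97M-V/def2-TZVP on geometries from B3LYP-D3(BJ)/def2-SVP in the gas phase throughout; each barrier is counted from the separated molecules. A frequency calculation at B3LYP-D3(BJ)/def2-SVP gives the zero-point and thermal terms; the temperature is 298.15 K. For the first reaction, in kcal/mol: 24.1 in electronic energy, 23.5 with zero-point energy, 22.5 as an enthalpy, 35.9 as a free energy (harmonic, 1 atm), 34.2 as a free energy (low modes after Grimme, 1 M).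

Now the second reaction: what does it start from? On the left stands `C/[CH:6]=[CH:10]\C`, a butene whose double bond joins C6 and C10, each of them bearing a methyl group and a hydrogen. Beside it is `[O:11]=[N:2][C:4]#[CH:15]`: a nitroso group, N2 doubly bonded to O11, sits on C4, and C4 is joined by a triple bond to C15, which carries a hydrogen. Two bonds form in this drawing, C10-C15 and C6-O11. O11 and C15 sit at the two ends of the stretch O11, N2, C4, C15, and these new bonds tie those two ends to the alkene carbons. C10-C6 drops to a single bond, and N2-O11 drops to a single bond. N2-C4 rises to a double bond, and C4-C15 drops to a double bond. On the right you read `C[CH:6]1[O:11][N:2]=[C:4]=[CH:15][CH:10]1C`, a ring of six atoms that runs C6, O11, N2, C4, C15, C10 and back to C6. C4 stands between two double bonds, one to N2 and one to C15. The methyl groups of the butene ride along on C6 and C10. The hydrogens sit on the methyl groups, on C6, on C10 and on C15, on both sides of the arrow. The barrier of the second reaction, kind by kind, in kcal/mol: 19.2 (electronic energy), 20.7 (with zero-point energy), 19.9 (enthalpy), 32.5 (free energy, harmonic, 1 atm), 30.9 (free energy, low modes after Grimme, 1 M).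

From 1 atm to 1 M both free-energy barriers fall by 1.9 kcal/mol at 298.15 K (RT ln 24.46): in each reaction two molecules become one saddle point. The low modes' treatment after Grimme moves the first reaction's barrier by about +0.2 and the second's by about +0.4 kcal/mol in the last step, apart from the standard state.

Lay the two drawings next to each other now. The first reaction ends in an open chain with two hydroxyl groups and an amine nitrogen, the second reaction in a ring where oxygen and nitrogen are neighbours. In each drawing a new carbon-carbon bond appears, and one starting molecule carries both nitrogen and oxygen. Formal charges stand only in the drawing of the first reaction. Look at the atoms at the changing bonds: in the first reaction a hydrogen is among the atoms whose bonds form or break, in the second reaction none is; both start from two molecules and end as one; the two are paired because their electronic barriers lie within 5.0 kcal/mol, their heavy atoms within three, they share no molecule and are not of one class.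

In electronic energy the first reaction's barrier is the higher by 4.9 kcal/mol, in free energy (low modes after Grimme, 1 M) by 3.3 kcal/mol: the gap has shrunk by 1.6 kcal/mol. Zero-point energy changes the first reaction's barrier less the second's by -2.1, the step to enthalpy by -0.2, the step to free energy by +0.8 and the last step by -0.1 kcal/mol; a plus raises the first reaction's barrier against the second's. Of the four steps zero-point energy moves the gap most; in 57 of every 100 pairs of this kind (a hydrogen at the changing bonds in one reaction alone; both from two molecules to one) chosen as this one is, computed alike, in which one step leads at all, the same step leads; what zero-point energy gives, the step to free energy takes back in part. With zero-point energy the first reaction's barrier changes by -0.6 and the second reaction's by +1.5 kcal/mol: the lower step is the first reaction's.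

In the ethanol of the drawing, C9-H9 breaks; it sits on the carbon that bears the methyl and hydroxyl groups. As drawn, the first reaction starts with eleven bonds to hydrogen, the second with nine. The first reaction has eleven modes above 2,500 cm-1 in the two separate molecules and ten at the saddle point; the second has nine and nine; in both the first count equals the number of bonds to hydrogen atoms; the first reaction has one such mode fewer at its saddle point and one bond to hydrogen that breaks, C9-H9; the second reaction has none fewer and none that breaks. Of the two zero-point steps the modes above 2,500 cm-1 give -5.2 in the first reaction and +0.1 kcal/mol in the second, the lower in the first reaction; all other modes together give +4.6 in the first and +1.4 kcal/mol in the second. In this pair, as in 67 of 100 of its kind, the lower zero-point step is that of the reaction with a hydrogen among the atoms whose bonds form or break; here every pair of the kind is counted, whichever step leads, and only the two zero-point steps are compared. The modes above 2,500 cm-1 are the stretches of the bonds to hydrogen; in the first reaction the hydrogen whose bond breaks has no such stretch at the saddle point, and that stretch's zero-point energy comes off the barrier; of the gap of 5.3 kcal/mol that the modes above 2,500 cm-1 put between the two zero-point steps, all other modes together close 3.2 kcal/mol again.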